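How high is the barrier of this step, given that one saddle point can be quoted as several numbers?

Good question, and we begin with the drawing: `C[S:9]Cc1c(F)c(F)c(F)c(F)c1F.COC(=O)[CH2:8][Br:6]>>COC(=O)[CH2:8][S@@+:9](C)Cc1c(F)c(F)c(F)c(F)c1F.[Br-:6]`. On the left, S9 carries a methyl group and a methylene group, and that methylene group bears a benzene ring with five fluorine atoms. C8 is a methylene carbon bonded to Br6 and to the carbonyl carbon of the ester group. S9-C8 forms and C8-Br6 breaks, which leaves a sulfur cation and a bromide anion on the right. The step drawn here, read from left to right, is a bimolecular alkylation of a sulfide by an alkyl halide to a sulfonium salt.

Now, what might one guess before any calculation? The forecaster expected the ester group on C8 to be a strong activator. It expected bromide to be a good leaving group. The forecaster expected the fluorinated ring to make the sulfur lone pairs less available and to raise the barrier. Sulfur was thought to be a soft and polarisable nucleophile. The forecaster concluded that these opposing pulls would balance. For the reaction energy, the forecaster reasoned that ion stabilisation would roughly offset the weaker sulfur-carbon bond. It expected the electron-poor ring to trim the energy gain further and to leave a mildly exothermic step.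

To put a number on the climb, we need terms: energies are given in electronic energy at ωB97M-V/def2-TZVP//B3LYP-D3(BJ)/ma-def2-SVP (with p functions on hydrogen) in a conductor-like polarizable continuum model of acetonitrile, unless something else is named, and a barrier is counted from the separated molecules; the geometries were optimised in that medium too. The calculation gives a 16.8 kcal/mol barrier in electronic energy above the separated molecules at ωB97M-V/def2-TZVP//B3LYP-D3(BJ)/ma-def2-SVP (with p functions on hydrogen) in a conductor-like polarizable continuum model of acetonitrile. As for the height of the climb, the blind forecast of 17.0 kcal/mol for the barrier in electronic energy above the separated molecules at ωB97M-V/def2-TZVP//B3LYP-D3(BJ)/ma-def2-SVP (with p functions on hydrogen) in a conductor-like polarizable continuum model of acetonitrile came out 0.2 kcal/mol too high, which counts as a hit.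

Let us go through the kinds of energy one at a time. The zero-point correction brings us to a 17.3 kcal/mol barrier in electronic energy with zero-point energy above the separated molecules at ωB97M-V/def2-TZVP//B3LYP-D3(BJ)/ma-def2-SVP (with p functions on hydrogen) in a conductor-like polarizable continuum model of acetonitrile. Going from electronic energy to electronic energy with zero-point energy at B3LYP-D3(BJ)/ma-def2-SVP (with p functions on hydrogen) in a conductor-like polarizable continuum model of acetonitrile moves the barrier, counted from the separated molecules, by 0.5 kcal/mol, which counts as about the same.

The enthalpy of activation is the enthalpy difference between the saddle point and the separated reactants. Here we reach a 17.5 kcal/mol barrier in enthalpy above the separated molecules at ωB97M-V/def2-TZVP//B3LYP-D3(BJ)/ma-def2-SVP (with p functions on hydrogen) in a conductor-like polarizable continuum model of acetonitrile.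

Free energy is the next kind on our way, and there we find a 29.9 kcal/mol barrier in free energy (harmonic, 1 atm) above the separated molecules at ωB97M-V/def2-TZVP//B3LYP-D3(BJ)/ma-def2-SVP (with p functions on hydrogen) in a conductor-like polarizable continuum model of acetonitrile. Going from electronic energy to free energy (harmonic, 1 atm) at B3LYP-D3(BJ)/ma-def2-SVP (with p functions on hydrogen) in a conductor-like polarizable continuum model of acetonitrile raises the barrier, counted from the separated molecules, by 13.1 kcal/mol. The treatment of low modes comes after that, with a 31.3 kcal/mol barrier in free energy (low modes after Grimme, 1 atm) above the separated molecules at ωB97M-V/def2-TZVP//B3LYP-D3(BJ)/ma-def2-SVP (with p functions on hydrogen) in a conductor-like polarizable continuum model of acetonitrile. The standard state is the remaining switch. The harmonic treatment then yields a 28.0 kcal/mol barrier in free energy (harmonic, 1 M) above the separated molecules at ωB97M-V/def2-TZVP//B3LYP-D3(BJ)/ma-def2-SVP (with p functions on hydrogen) in a conductor-like polarizable continuum model of acetonitrile. The low-mode treatment yields a 29.4 kcal/mol barrier in free energy (low modes after Grimme, 1 M) above the separated molecules at ωB97M-V/def2-TZVP//B3LYP-D3(BJ)/ma-def2-SVP (with p functions on hydrogen) in a conductor-like polarizable continuum model of acetonitrile.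

Next, keep the structures and vary the method. On the geometries optimised at B3LYP-D3(BJ)/ma-def2-SVP (with p functions on hydrogen), the saddle point's and those of the minima on both sides, the barrier in electronic energy above the separated molecules in a conductor-like polarizable continuum model of acetonitrile comes to 8.8 kcal/mol at B3LYP-D3(BJ)/ma-def2-SVP (with p functions on hydrogen), 9.2 kcal/mol at B3LYP-D3(BJ)/def2-TZVP, 18.3 kcal/mol at ωB97X-D/def2-TZVP and 16.8 kcal/mol at ωB97M-V/def2-TZVP.

The medium is the remaining thing to vary. Going from the gas phase to a conductor-like polarizable continuum model of dichloromethane at B3LYP-D3(BJ)/ma-def2-SVP (with p functions on hydrogen), both on the geometries optimised in a conductor-like polarizable continuum model of acetonitrile, in electronic energy, lowers the barrier, counted from the separated molecules, by 6.7 kcal/mol. Going from the gas phase to a conductor-like polarizable continuum model of acetonitrile at B3LYP-D3(BJ)/ma-def2-SVP (with p functions on hydrogen), both on the geometries optimised in a conductor-like polarizable continuum model of acetonitrile, in electronic energy, lowers the barrier, counted from the separated molecules, by 7.8 kcal/mol. Going from the gas phase to a conductor-like polarizable continuum model of water at B3LYP-D3(BJ)/ma-def2-SVP (with p functions on hydrogen), both on the geometries optimised in a conductor-like polarizable continuum model of acetonitrile, in electronic energy, lowers the barrier, counted from the separated molecules, by 8.0 kcal/mol.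

And where does the step lead? The path has a reaction energy in electronic energy between the minima at the two ends of the path at B3LYP-D3(BJ)/ma-def2-SVP (with p functions on hydrogen) in a conductor-like polarizable continuum model of acetonitrile that comes to -7.9 kcal/mol. It also has a reaction energy in electronic energy between the minima at the two ends of the path at ωB97M-V/def2-TZVP//B3LYP-D3(BJ)/ma-def2-SVP (with p functions on hydrogen) in a conductor-like polarizable continuum model of acetonitrile that comes to -6.7 kcal/mol. The step shows a reaction energy in electronic energy between the separate, relaxed molecules of the two sides at ωB97M-V/def2-TZVP//B3LYP-D3(BJ)/ma-def2-SVP (with p functions on hydrogen) in a conductor-like polarizable continuum model of acetonitrile that comes to -2.4 kcal/mol. The blind forecast of -6.0 kcal/mol for the reaction energy in electronic energy between the separate, relaxed molecules of the two sides at ωB97M-V/def2-TZVP//B3LYP-D3(BJ)/ma-def2-SVP (with p functions on hydrogen) in a conductor-like polarizable continuum model of acetonitrile came out 3.6 kcal/mol too low.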